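I read the drawing before anything else. `[CH2:2]=[CH:8][CH2:7][O:1]/[C:3](c1ccc(Cl)cc1)=[CH:5]/[C@H](C(c1ccc(F)cc1)=O)c1cn(nc1-c1ccc(cc1)C)-c1ccc(cc1)Cl>>c1([C@@H](C(c2ccc(cc2)F)=O)[C@H:5]([CH2:2][CH:8]=[CH2:7])[C:3](c2ccc(Cl)cc2)=[O:1])c(-c2ccc(cc2)C)nn(-c2ccc(Cl)cc2)c1`

I look at the reacting atoms one by one. C3 carries a chlorophenyl ring and O1, and it is double-bonded to C5. C5 carries one hydrogen and is bonded to a stereocentre. That stereocentre bears a fluorobenzoyl group and a pyrazole ring, and the pyrazole carries a chlorophenyl group and a tolyl group. O1 holds the allyl chain: C7 is its methylene next to oxygen, C8 is the middle carbon, and C2 is the terminal methylene.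

Now I compare the two sides. C2-C5 forms. C7-O1 breaks. C3-C5 drops to a single bond and O1-C3 rises to a double bond. C8-C7 becomes double and C2-C8 becomes single. In the product C3 is a ketone carbon, C5 is a new stereocentre, and the allyl chain hangs on C5 through C2.

The drawing shows a Claisen rearrangement of an allyl enol ether.

That gives me three questions. What do the forming and breaking bonds look like at the transition state? How high does the barrier lie? Where does the step finish?

I take the lengths now. The ether bond of the reactant comes out with a C7-O1 distance of 1.44 Å at the reactant end. The saddle point shows lengths of 2.21 Å for C2-C5 and 1.90 Å for C7-O1 at the transition state. For the new bond in the product I note C2-C5 at 1.54 Å at the product end.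

Lengths cover two bonds, and I want all six. For this, GFN2-xTB gave the bond orders, of Wiberg's kind. At the transition state I read a bond order of 0.35 for C2-C5 at the saddle and a bond order of 0.44 for C7-O1. On the enol side I find a bond order of 1.41 for C3-C5 and a bond order of 1.36 for O1-C3. On the allyl side I find a bond order of 1.39 for C8-C7 and a bond order of 1.53 for C2-C8.

Now the height. For the energies, gas-phase electronic energy is meant, measured from the path's first minimum, unless noted. Energies and geometries were produced by a neural network potential, OrbMol v2. For this step I get a barrier that comes to 30.4 kcal/mol. The path was traced from a single starting conformer.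

One question remains, the balance of the step. The calculation closes it with a reaction energy of -16.9 kcal/mol from start to end of the path. The potential was fitted to ωB97M-V with def2-TZVPD. One shift fitted to DFT on like steps lowered the energy of the saddle point by three tenths of a kcal/mol.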